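Methyl member: `CC(C)O[c:10]1[n:8][n:4][cH:5][n:6][n:3]1.C[C:7]#[CH:9]>>CC(C)O[C@@:10]12[N:8]=[N:4][C@@H:5]([N:6]=[N:3]1)[C:7](C)=[CH:9]2`

Hydrogen member: `CC(C)O[c:10]1[n:8][n:4][cH:5][n:6][n:3]1.[CH:9]#[CH:7]>>CC(C)O[C@:10]12[N:8]=[N:4][C@H:5]([N:6]=[N:3]1)[CH:7]=[CH:9]2`

The two reactions shown share their class: either one, taken from left to right as drawn, is a Diels-Alder reaction of an azine with an alkyne.

One change separates the two: C7 bears a methyl group in the methyl member and a hydrogen atom in the hydrogen member. Left-hand side of each: the same tetrazine, ring atoms C10, N8, N4, C5, N6, N3 in that order, with an isopropoxy group on C10 and hydrogen on C5, plus an alkyne with C7 triple-bonded to C9: propyne for the methyl member, ethyne for the hydrogen member. Right-hand side of each: one bicyclic molecule. New bonds in both: C10-C9 and C5-C7. Nothing is cut as drawn, so C10 and C5 end up joined by three bridges: through N8 and N4, through N3 and N6, and through C9 and C7. Within the old ring, N8-N4 and N3-N6 are double bonds on the right, and C10-N8, C10-N3, N4-C5 and N6-C5 are single bonds there. C9-C7 is a double bond there. The methyl group stands on C7 on both sides, directly on an atom whose bonds change; on the right, C7 is bonded to C5 and C9 as well. In the hydrogen member, a hydrogen atom holds that position.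

Two reaction energies within 1.0 kcal/mol of each other are too close to call; otherwise the more negative one is named as the lower; the same structures, optimised at B3LYP-D3(BJ)/def2-SVP, are used for both kinds of energy, and the harmonic frequencies come from that level; the level B3LYP-D3(BJ)/def2-SVP and the gas phase are common to the four reaction energies; one definition serves both members: right-hand side less left-hand side, taken between the separate, relaxed molecules of the two sides; in the zero-point-corrected energy each molecule's electronic energy is raised by the zero-point energy of its harmonic vibrations.

In electronic energy the methyl member shows a reaction energy of -34.5 kcal/mol, the hydrogen member one of -37.1 kcal/mol, so that the hydrogen member lies 2.6 kcal/mol lower.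

Taken in the zero-point-corrected energy, the reaction energy is -31.5 kcal/mol in the methyl member's case and -33.6 kcal/mol in the hydrogen member's: the hydrogen member is lower in reaction energy by 2.1 kcal/mol.

The difference, the hydrogen member's reaction energy less the methyl member's, is itself a reaction energy: that of a formal exchange, the hydrogen member's reaction run forwards and the methyl member's run backwards.

Between electronic energy and the zero-point-corrected energy the shifts in reaction energy are +3.0 kcal/mol for the methyl member, +3.5 kcal/mol for the hydrogen member; that takes the difference from -2.6 kcal/mol to -2.1 kcal/mol: a change of 0.5 kcal/mol.

Within the class (100 counted pairs from 84 reactions), the median sizes are 3.5 kcal/mol for the shift of a reaction energy and 0.3 kcal/mol for the change of a difference; in eight pairs out of ten the change stays at 0.5 kcal/mol or less; 82 pairs can be ranked in electronic energy, and in the zero-point-corrected energy the ranking is unchanged in 75, reversed in none and lost, as too close, in 7; this pair is one of the pairs counted for the class.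

For a pair of the class that was not counted, estimate the difference in the zero-point-corrected energy by the one in electronic energy; eight times out of ten the two lie within 0.5 kcal/mol; the ranking is kept in 75 of 82 ranked pairs; for a single reaction energy the median shift is 3.5 kcal/mol: at least twice a difference's 0.3 kcal/mol; agreement between the two settings is counted; the accuracy of the harmonic treatment is a separate matter.

Held against that rule, this pair's difference changes by 0.5 kcal/mol, within the rule's 0.5 kcal/mol; the hydrogen member stays the lower member, in electronic energy and in the zero-point-corrected energy.

How often such an estimate holds was counted on some computed cases of the class; for further cases it may hold less often.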